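`c1ccc([C:5]#[N+:4][CH2-:2])cc1.CO[CH:3]=[CH2:1]`

Let us start with the left side of the board. C5 carries a phenyl ring and is triply bonded to N4, which bears the formal positive charge. Beyond N4 sits C2, a methylene end with the formal negative charge. In the alkene, C3 carries a methoxy group and C1 is a bare methylene end. Written out, the step is `c1ccc([C:5]#[N+:4][CH2-:2])cc1.CO[CH:3]=[CH2:1]>>CO[C@H:3]1[C:5](c2ccccc2)=[N:4][CH2:2][CH2:1]1`.

As drawn, from left to right, this step is a 1,3-dipolar cycloaddition of a nitrile ylide to an alkene.

Two bonds form, C5-C3 and C2-C1, while C3-C1 drops to a single bond and C5-N4 drops to a double bond. A ring of five atoms closes, with the phenyl ring on C5 and the methoxy group on C3.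

The saddle point and the minima on both sides are optimised at B3LYP-D3(BJ)/def2-SVP, and every other level here is a single point on those geometries. How high is the saddle point, and how far does that number differ from level to level? How much energy does the whole step release at each level?

Before we write any number: unless the sentence names something else, read every energy as electronic energy at B3LYP-D3(BJ)/def2-SVP in the gas phase and every barrier as measured from the separated molecules.

Our starting figure for the climb is a 5.7 kcal/mol barrier at B3LYP-D3(BJ)/def2-SVP in the gas phase, in electronic energy, above the separated molecules. With another basis set on the same structures, the calculation gives a 4.6 kcal/mol barrier at B3LYP-D3(BJ)/6-31G(d)//B3LYP-D3(BJ)/def2-SVP in the gas phase, in electronic energy, above the separated molecules. A third basis set brings an 8.2 kcal/mol barrier at B3LYP-D3(BJ)/def2-TZVP//B3LYP-D3(BJ)/def2-SVP in the gas phase, in electronic energy, above the separated molecules. Now we turn to a different level, which yields an 8.6 kcal/mol barrier at M06-2X/6-311+G(d,p)//B3LYP-D3(BJ)/def2-SVP in the gas phase, in electronic energy, above the separated molecules. The last entry on our board is an 8.2 kcal/mol barrier at ωB97X-D/def2-SVP//B3LYP-D3(BJ)/def2-SVP in the gas phase, in electronic energy, above the separated molecules.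

Now the product side, with the closed ring on the right of the board. We begin with a reaction energy of -67.2 kcal/mol at B3LYP-D3(BJ)/def2-SVP in the gas phase, in electronic energy, between the separate, relaxed molecules of the two sides. Next to it we write a reaction energy of -71.2 kcal/mol at B3LYP-D3(BJ)/6-31G(d)//B3LYP-D3(BJ)/def2-SVP in the gas phase, in electronic energy, between the separate, relaxed molecules of the two sides. The third line carries a reaction energy of -61.9 kcal/mol at B3LYP-D3(BJ)/def2-TZVP//B3LYP-D3(BJ)/def2-SVP in the gas phase, in electronic energy, between the separate, relaxed molecules of the two sides. Below that stands a reaction energy of -71.9 kcal/mol at M06-2X/6-311+G(d,p)//B3LYP-D3(BJ)/def2-SVP in the gas phase, in electronic energy, between the separate, relaxed molecules of the two sides. We close the column with a reaction energy of -76.1 kcal/mol at ωB97X-D/def2-SVP//B3LYP-D3(BJ)/def2-SVP in the gas phase, in electronic energy, between the separate, relaxed molecules of the two sides.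

Back to the saddle point, where we set each single point against the starting figure, in the same order. From B3LYP-D3(BJ)/def2-SVP to B3LYP-D3(BJ)/6-31G(d)//B3LYP-D3(BJ)/def2-SVP the barrier, counted from the separated molecules, falls by 1.1 kcal/mol; both barriers are in electronic energy in the gas phase. On the next line, from B3LYP-D3(BJ)/def2-SVP to B3LYP-D3(BJ)/def2-TZVP//B3LYP-D3(BJ)/def2-SVP the barrier, counted from the separated molecules, rises by 2.5 kcal/mol; both barriers are in electronic energy in the gas phase. We add the third entry: from B3LYP-D3(BJ)/def2-SVP to M06-2X/6-311+G(d,p)//B3LYP-D3(BJ)/def2-SVP the barrier, counted from the separated molecules, rises by 2.9 kcal/mol; both barriers are in electronic energy in the gas phase. And for the last one, from B3LYP-D3(BJ)/def2-SVP to ωB97X-D/def2-SVP//B3LYP-D3(BJ)/def2-SVP the barrier, counted from the separated molecules, rises by 2.5 kcal/mol; both barriers are in electronic energy in the gas phase.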